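Two bonds have to be made in `CC(=O)[N-:4][N+:6](C)=[CH2:7].CO[C:5]#[CH:1]>>CO[C:5]1=[CH:1][CH2:7][N:6](C)[N:4]1C(C)=O`: C7-C1 and N4-C5. As drawn, from left to right, this step is a 1,3-dipolar cycloaddition of an azomethine imine to an alkyne. The azomethine imine `[CH2:7]=[N+:6](C)[N-:4]C(C)=O` is a chain of three atoms: C7, a methylene carbon doubly bonded to N6; N6, which carries a methyl group and the formal positive charge; and N4, which carries an acetyl group and the formal negative charge. The alkyne `[CH:1]#[C:5]OC` is methoxyacetylene: C5 carries the methoxy group through its oxygen, and C1 carries one hydrogen. C7-N6 drops to a single bond, and C1-C5, a triple bond in the alkyne, stands as a double bond in the product `CO[C:5]1=[CH:1][CH2:7][N:6](C)[N:4]1C(C)=O`. That product is neutral, with no formal charges. Its ring has five members, three from the chain and two from the alkyne. Both the alkyne and the chain have two unlike ends, and the drawn pairing puts the acetyl and methoxy groups on neighbouring ring atoms, N4 and C5. C7 is a ring methylene between N6 and C1. Nothing was optimised in a solvent model: the gas-phase geometries are kept, and the energy in such a model is computed on them as they are; as its zero a barrier has the separated molecules; one level serves throughout, B3LYP-D3(BJ)/def2-SVP, and the energies are electronic. This step's barrier is 5.3 kcal/mol in the gas phase and 6.8 kcal/mol in a conductor-like polarizable continuum model of acetonitrile; that makes a shift of +1.5 kcal/mol. Taking the 187 counted steps of the class together, the shifts centre on a median of +3.1 kcal/mol, with eight of ten inside +1.7 kcal/mol to +5.7 kcal/mol; this step, itself counted, lies below that span. As for a further step of this class, add 3.1 kcal/mol to the value in the gas phase, and the result estimates that step's barrier in the conductor-like model of acetonitrile; the margin on that is 2.6 kcal/mol, the farthest that the span runs from its median; the margin is on the shift alone, not on how true the continuum model is; with 2.6 kcal/mol of margin on 3.1 kcal/mol, eight cases of ten share the sign of the shift, while its size runs from +1.7 kcal/mol to +5.7 kcal/mol. With this step's own numbers the rule reads 5.3 kcal/mol plus 3.1 kcal/mol, or 8.4 kcal/mol, while the conductor-like model of acetonitrile gives 6.8 kcal/mol; the two lie 1.6 kcal/mol apart, inside the margin; had nothing been added, only 1.5 kcal/mol would lie between the two: this step is served better without the rule; the margin goes by the span's longer side, so a step past the end that lies nearer the median may still be inside it.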